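`C/[C:8](O)=[C:1](/O)[C:6](N)=[O:9]`

Let us begin with the bonds. One bond forms: C8-O9, the new bond between the carbonyl oxygen of the amide group and the carbon that carries the methyl group. No bond breaks outright. Look at the labelled reaction, `C/[C:8](O)=[C:1](/O)[C:6](N)=[O:9]>>C[C:8]1(O)[O:9][C:6](N)=[C:1]1O`, and follow the rest with your finger. C1-C8 drops to a single bond. C1-C6 rises to a double bond. C6-O9 drops to a single bond. What does that leave you with? The open chain `C/[C:8](O)=[C:1](/O)[C:6](N)=[O:9]` has become `C[C:8]1(O)[O:9][C:6](N)=[C:1]1O`, a ring of three carbons and one oxygen, with the amino group still on C6 and a hydroxyl group still on C1 and on C8.

Which atoms take part at the saddle point? C8, C1, C6 and O9, and there the reacting atoms form a ring of four atoms.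

Now you need an energy, and an energy is always an energy at some level. Here is the convention: energies are given in electronic energy at B3LYP-D3(BJ)/def2-SVP in the gas phase, unless something else is named, and a barrier is counted from the minimum at the reactant end of the path. The saddle point and the minima on both sides were optimised at that level, and every other level you will hear about is a single point on those structures.

How high is the climb from the open chain to the saddle point? For the geometry's own level the calculation finds a 57.2 kcal/mol barrier in electronic energy above the minimum at the reactant end of the path at B3LYP-D3(BJ)/def2-SVP in the gas phase. And where does the ring product lie? The same level yields a reaction energy in electronic energy between the minima at the two ends of the path at B3LYP-D3(BJ)/def2-SVP in the gas phase that comes to 47.5 kcal/mol.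

What remains open? How far does the barrier differ once the level is changed, and which way does each shift go? Take the levels one by one, starting with the one whose name stands closest to the geometry's own.

With the dispersion term left out of the name, you get a 57.0 kcal/mol barrier in electronic energy above the minimum at the reactant end of the path at B3LYP/def2-SVP//B3LYP-D3(BJ)/def2-SVP in the gas phase. Set against the starting level, going from B3LYP-D3(BJ)/def2-SVP to B3LYP/def2-SVP//B3LYP-D3(BJ)/def2-SVP, in electronic energy in the gas phase, moves the barrier, counted from the minimum at the reactant end of the path, by 0.2 kcal/mol, which counts as about the same. For the product end, this level has a reaction energy in electronic energy between the minima at the two ends of the path at B3LYP/def2-SVP//B3LYP-D3(BJ)/def2-SVP in the gas phase that comes to 46.8 kcal/mol.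

Next comes a level with another name and another basis set, which puts the saddle point at a 57.3 kcal/mol barrier in electronic energy above the minimum at the reactant end of the path at M06-2X/def2-TZVP//B3LYP-D3(BJ)/def2-SVP in the gas phase. What is the shift? Here going from B3LYP-D3(BJ)/def2-SVP to M06-2X/def2-TZVP//B3LYP-D3(BJ)/def2-SVP, in electronic energy in the gas phase, moves the barrier, counted from the minimum at the reactant end of the path, by 0.1 kcal/mol, which counts as about the same. The ring product comes with a reaction energy in electronic energy between the minima at the two ends of the path at M06-2X/def2-TZVP//B3LYP-D3(BJ)/def2-SVP in the gas phase that comes to 42.4 kcal/mol.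

One level is left, on the same basis set as the previous one. Its single points return a 54.3 kcal/mol barrier in electronic energy above the minimum at the reactant end of the path at ωB97M-V/def2-TZVP//B3LYP-D3(BJ)/def2-SVP in the gas phase. They also return a reaction energy in electronic energy between the minima at the two ends of the path at ωB97M-V/def2-TZVP//B3LYP-D3(BJ)/def2-SVP in the gas phase that comes to 41.5 kcal/mol. And the shift against the geometry's own level? In this case going from B3LYP-D3(BJ)/def2-SVP to ωB97M-V/def2-TZVP//B3LYP-D3(BJ)/def2-SVP, in electronic energy in the gas phase, lowers the barrier, counted from the minimum at the reactant end of the path, by 2.9 kcal/mol.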